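What has to happen between `C[C:2](C)=[CH2:4]` and `C[CH2:9][CH2:6]N`? Two bonds to hydrogen form, C2-H6 and C4-H9. Two others break, H6-C6 and H9-C9. Both hydrogens leave neighbouring carbons of the amine and arrive at the two carbons of the alkene. C6-C9 then rises to a double bond, while C2-C4 drops to a single bond. What remains is `C/[CH:9]=[CH:6]\N` beside `C[CH:2](C)[CH3:4]`. Counting round the atoms C2, H6, C6, C9, H9 and C4, the reacting atoms form a ring of six at the saddle point.

The drawing tells which bonds change; it is silent on the cost. How high is the barrier? Before any figure can be read, one has to know what it refers to. Here the level is B3LYP-D3(BJ)/def2-SVP in the gas phase and the energies are given in electronic energy, unless something else is named; a barrier is counted from the separated molecules. The saddle point and the minima on both sides were optimised at B3LYP-D3(BJ)/def2-SVP, and every other level is a single point on those geometries.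

What does the geometry's own level say of the climb? The calculation finds a barrier of 42.5 kcal/mol in electronic energy above the separated molecules at B3LYP-D3(BJ)/def2-SVP in the gas phase. A sceptic asks at once what the same structures give elsewhere. Next comes a barrier of 49.4 kcal/mol in electronic energy above the separated molecules at B3LYP/def2-SVP//B3LYP-D3(BJ)/def2-SVP in the gas phase. The third level brings a barrier of 52.1 kcal/mol in electronic energy above the separated molecules at M06-2X/def2-TZVP//B3LYP-D3(BJ)/def2-SVP in the gas phase.

And where does the step end in energy? For the two sides, the geometry's own level yields a reaction energy in electronic energy between the separate, relaxed molecules of the two sides at B3LYP-D3(BJ)/def2-SVP in the gas phase that comes to -5.9 kcal/mol. The second level has a reaction energy in electronic energy between the separate, relaxed molecules of the two sides at B3LYP/def2-SVP//B3LYP-D3(BJ)/def2-SVP in the gas phase that comes to -5.8 kcal/mol. From the third one obtains a reaction energy in electronic energy between the separate, relaxed molecules of the two sides at M06-2X/def2-TZVP//B3LYP-D3(BJ)/def2-SVP in the gas phase that comes to -4.7 kcal/mol.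

How far apart do the barriers of these levels stand for this one saddle point? Taking the levels in the same order, set against B3LYP-D3(BJ)/def2-SVP, B3LYP/def2-SVP//B3LYP-D3(BJ)/def2-SVP raises the barrier, counted from the separated molecules, by 6.9 kcal/mol, both in electronic energy in the gas phase. As for the remaining level, set against B3LYP-D3(BJ)/def2-SVP, M06-2X/def2-TZVP//B3LYP-D3(BJ)/def2-SVP raises the barrier, counted from the separated molecules, by 9.5 kcal/mol, both in electronic energy in the gas phase.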